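`C[C:3]1=[CH:5][CH:8]=[CH:4]C1.C1COC([CH:7]=[O:1])O1`

Six atoms make the ring at the transition state: C3, C5, C8, C4, C7 and O1. I write out the methyl member: `C[C:3]1=[CH:5][CH:8]=[CH:4]C1.C1COC([CH:7]=[O:1])O1>>C[C@@:3]12C[C@@H:4]([CH:8]=[CH:5]1)[C@@H:7](C1OCCO1)[O:1]2`. The diene `C[C:3]1=[CH:5][CH:8]=[CH:4]C1` brings C3, C5, C8 and C4. The aldehyde `[O:1]=[CH:7]C1OCCO1` brings C7 and O1. Two bonds form, C4-C7 and C3-O1. C7-O1 drops to a single bond. C5-C3 and C4-C8 drop to single bonds as well, and C8-C5 rises to a double bond. All five members share this drawn change.

What differs? One group on C3, and C3 is a ring atom that takes up the new bond to O1. I sort the members by the atom joined to C3. Carbon comes in three of them: the methyl member, the ethyl member `CCC1=CC=CC1` and the methoxycarbonyl member `COC(=O)C1=CC=CC1`. Oxygen comes in the methoxy member `COC1=CC=CC1`. Chlorine comes in the chloro member `ClC1=CC=CC1`.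

Two questions are open. How high is each barrier? Which other quantity changes along with it?

Energies now. The setting, unless another is named: electronic energy, ωB97M-V/def2-TZVP//B3LYP-D3(BJ)/def2-SVP, the gas phase, with a barrier measured from the separated molecules. In the calculation, in rising order of the barrier in electronic energy above the separated molecules at ωB97M-V/def2-TZVP//B3LYP-D3(BJ)/def2-SVP in the gas phase: the methoxy member, 7.2 kcal/mol; the methyl member, 10.4 kcal/mol, and the ethyl member, 10.7 kcal/mol, about the same; the chloro member, 13.2 kcal/mol; the methoxycarbonyl member, 16.0 kcal/mol. The whole series covers a range of 8.8 kcal/mol between the lowest and the highest value of the barrier in electronic energy above the separated molecules at ωB97M-V/def2-TZVP//B3LYP-D3(BJ)/def2-SVP in the gas phase in the series.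

I take one quantity at a time, starting with geometry. How long is C3-O1 at each transition state? In the optimised structures, in rising order of the length of C3-O1 at the transition state: the methoxycarbonyl member, 2.18 Å; the chloro member, 2.22 Å, and the ethyl member, 2.22 Å, and the methyl member, 2.23 Å, about the same; the methoxy member, 2.32 Å. Does that distance go along with the barrier here?

Among the five members, in every pair that differs in both, the lower barrier in electronic energy above the separated molecules at ωB97M-V/def2-TZVP//B3LYP-D3(BJ)/def2-SVP in the gas phase goes with the longer C3-O1 distance at the transition state; in two further pairs the barrier differs though that distance does not.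

Now I turn to the two new bonds. By bond order is meant the Wiberg bond order in the IAO basis, at B3LYP-D3(BJ)/def2-SVP. Which of them has come further? At the transition state of the methoxy member, C3-O1 is less advanced than C4-C7. In the calculation, C4-C7 is further along than C3-O1 at the transition state of the methoxycarbonyl member. How much of its change has C3-O1 made in each member? In rising order of the share of its change in bond order that C3-O1 has made at the transition state: the methoxy member, 19%; the chloro member, 26%, and the methyl member, 26%, and the ethyl member, 27%, and the methoxycarbonyl member, 30%, about the same. For C4-C7 I take two members: C4-C7 has made 54% of its change in bond order at the transition state of the methoxy member, and C4-C7 has made 58% of its change in bond order at the transition state of the methoxycarbonyl member. Where on the path do these two saddle points lie? The transition state of the methoxy member is early, and the transition state of the methoxycarbonyl member is central.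

One quantity remains, the energy of the whole reaction. I go through the members one at a time. The calculation has a reaction energy for the methyl member of -18.3 kcal/mol in electronic energy between the separate, relaxed molecules of the two sides at ωB97M-V/def2-TZVP//B3LYP-D3(BJ)/def2-SVP in the gas phase. With chlorine on C3, I find a reaction energy for the chloro member of -17.4 kcal/mol in electronic energy between the separate, relaxed molecules of the two sides at ωB97M-V/def2-TZVP//B3LYP-D3(BJ)/def2-SVP in the gas phase. Oxygen on C3 comes with a reaction energy for the methoxy member of -18.8 kcal/mol in electronic energy between the separate, relaxed molecules of the two sides at ωB97M-V/def2-TZVP//B3LYP-D3(BJ)/def2-SVP in the gas phase. Next to the methyl group I set its neighbour in the carbon group, with a reaction energy for the ethyl member of -18.6 kcal/mol in electronic energy between the separate, relaxed molecules of the two sides at ωB97M-V/def2-TZVP//B3LYP-D3(BJ)/def2-SVP in the gas phase. The carbonyl carbon on C3 brings a reaction energy for the methoxycarbonyl member of -11.3 kcal/mol in electronic energy between the separate, relaxed molecules of the two sides at ωB97M-V/def2-TZVP//B3LYP-D3(BJ)/def2-SVP in the gas phase. Does the reaction energy go along with the barrier here?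

Among the five members, in every pair that differs in both, the lower barrier in electronic energy above the separated molecules at ωB97M-V/def2-TZVP//B3LYP-D3(BJ)/def2-SVP in the gas phase goes with the lower reaction energy between the separate, relaxed molecules of the two sides; in three further pairs the barrier differs though the reaction energy does not.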